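Question: what does the pyrazolide do to the chlorinated substrate in the step below, and what does that step cost?

The reaction is `O(c1cc(Nc2nc3c(s2)ncn[c:8]3[Cl:5])cc(OC)c1OC)C.c1cc[n-:3]n1>>c12ncn[c:8](-[n:3]3nccc3)c2nc(Nc2cc(c(OC)c(c2)OC)OC)s1.[Cl-:5]`. On the substrate, C8 bears Cl5, and its two ring neighbours are a ring nitrogen and a carbon shared with the fused ring that contains sulfur. That fused ring carries the amine nitrogen with its trimethoxyphenyl group. On the other partner, N3 is the anionic nitrogen, and it sits next to the second ring nitrogen.

C8-N3 forms and C8-Cl5 breaks, which releases chloride as the second product. In kind, the step is an attack of an anion on a halogen-bearing aromatic carbon.

What can be judged from the structures alone? The forecaster reasoned that C8 should be strongly activated because the ring nitrogens and the fused ring would accommodate the entering negative charge. It reasoned that the anion should bind tightly to the neutral substrate, and that this attraction would add to the barrier. The forecaster expected the pyrazolide to remain a strong nucleophile and chloride to be a good leaving group on such a ring. The forecaster concluded that these effects together would fix the height of the barrier. It expected a strongly downhill step, so the transition state should be early to central. The forecaster expected C8-N3 to remain clearly longer than in the product, and C8-Cl5 should be moderately stretched.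

For the numbers that follow, barriers start from the partners' complex, as gas-phase free energy (low modes after Grimme, at 298 K and 1 atm), if nothing else is said. The source of energies and coordinates is OrbMol v2, which is a neural network potential. Charges and Wiberg bond orders were taken from GFN2-xTB.

How long are the two bonds at the transition state? The computed structure shows lengths of 2.01 Å for C8-N3 and 1.77 Å for C8-Cl5 in the transition state. For comparison, the two outer structures have C8-Cl5 at 1.73 Å at the reactant end of the path and C8-N3 measuring 1.41 Å at the path's end. Turning to the incoming nitrogen, the blind forecast of 1.95 Å for C8-N3 at the saddle point is 0.06 Å shorter than the calculated value. The forecast of 2.00 Å for C8-Cl5 is 0.23 Å longer than the calculated value.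

What do the bond orders say? The same structure carries a bond order of 0.39 for C8-N3 and a bond order of 0.91 for C8-Cl5.

Which partner supplies the electrons? The pyrazolide has given up charge at the transition state, and the substrate has taken up charge at the transition state.

How high is the step? The computation finds a 10.9 kcal/mol barrier. The blind forecast of 9.0 kcal/mol for the barrier lies 1.9 kcal/mol under the calculated value. The barrier comes from a single initial conformer.

And the overall energy of the step? The computed value is a reaction energy of -31.4 kcal/mol, from the first minimum to the last, with the products together as one complex. The potential stands in for ωB97M-V with def2-TZVPD. To agree with DFT on similar steps, the energy of the saddle point was lowered by three tenths of a kcal/mol.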